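Take the structures as drawn, and you will see the whole case in one line: `C/[N:4]=[CH:7]/[CH:5]=[C:3](/c1cccc([N+](=O)[O-])c1)[CH3:9]>>C[NH:4]/[CH:7]=[CH:5]\[C:3](c1cccc([N+](=O)[O-])c1)=[CH2:9]`. On the left, N4 carries a methyl group and is double-bonded to C7. C7 is joined through C5 to C3. C3 bears a phenyl ring with a nitro group, and it also bears a second methyl group, C9, which carries H9. On the right, N4 carries the former H9 beside its methyl group, and C9 is a methylene end on C3.

What must change? H9-C9 breaks and H9-N4 forms. C7-N4 drops to a single bond and C5-C7 rises to a double bond. C3-C5 drops to a single bond and C9-C3 rises to a double bond. As drawn, from left to right, this step is a [1,5] sigmatropic shift of hydrogen from a methyl group, cis to the imine carbon and facing the lone pair of nitrogen, to the nitrogen of a 1-azadiene, giving a dienamine.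

Where do the structures of the calculation come from? The saddle point and the minima on either side were optimised at B3LYP-D3(BJ)/def2-SVP in the gas phase, and every other level you meet here is a single point on those structures. So ask yourself three things. How high is the barrier at each level, what is the reaction energy at each level, and how far does each level stand from the level of the optimisation?

Take this as the convention: unless something else is named, barriers are counted from the reactant at its lowest located minimum and given in electronic energy, in the gas phase, at B3LYP-D3(BJ)/def2-SVP. The calculation gives this step a 24.2 kcal/mol barrier at B3LYP-D3(BJ)/def2-SVP in the gas phase, in electronic energy, above the reactant at its lowest located minimum. For its two ends, you have a reaction energy of 2.0 kcal/mol at B3LYP-D3(BJ)/def2-SVP in the gas phase, in electronic energy, between the reactant and the product, each at its lowest located minimum.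

What happens when you exchange the basis set alone? That takes you to B3LYP-D3(BJ)/6-31G(d). Here the step has a 27.6 kcal/mol barrier at B3LYP-D3(BJ)/6-31G(d)//B3LYP-D3(BJ)/def2-SVP in the gas phase, in electronic energy, above the reactant at its lowest located minimum. Its two ends are separated by a reaction energy of 5.6 kcal/mol at B3LYP-D3(BJ)/6-31G(d)//B3LYP-D3(BJ)/def2-SVP in the gas phase, in electronic energy, between the reactant and the product, each at its lowest located minimum. From B3LYP-D3(BJ)/def2-SVP to B3LYP-D3(BJ)/6-31G(d)//B3LYP-D3(BJ)/def2-SVP the barrier, counted from the reactant at its lowest located minimum, rises by 3.4 kcal/mol; both barriers are in electronic energy in the gas phase.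

Now keep that basis set and exchange the functional, which brings you to M06-2X/6-31G(d). What do you find for the step? It carries a 28.8 kcal/mol barrier at M06-2X/6-31G(d)//B3LYP-D3(BJ)/def2-SVP in the gas phase, in electronic energy, above the reactant at its lowest located minimum. Its two ends show a reaction energy of 4.5 kcal/mol at M06-2X/6-31G(d)//B3LYP-D3(BJ)/def2-SVP in the gas phase, in electronic energy, between the reactant and the product, each at its lowest located minimum. From B3LYP-D3(BJ)/def2-SVP to M06-2X/6-31G(d)//B3LYP-D3(BJ)/def2-SVP the barrier, counted from the reactant at its lowest located minimum, rises by 4.6 kcal/mol; both barriers are in electronic energy in the gas phase.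

One level remains, with a different functional and a different basis set. The step there has a 26.9 kcal/mol barrier at ωB97X-D/def2-TZVP//B3LYP-D3(BJ)/def2-SVP in the gas phase, in electronic energy, above the reactant at its lowest located minimum. For its two ends, you read a reaction energy of 1.4 kcal/mol at ωB97X-D/def2-TZVP//B3LYP-D3(BJ)/def2-SVP in the gas phase, in electronic energy, between the reactant and the product, each at its lowest located minimum. From B3LYP-D3(BJ)/def2-SVP to ωB97X-D/def2-TZVP//B3LYP-D3(BJ)/def2-SVP the barrier, counted from the reactant at its lowest located minimum, rises by 2.7 kcal/mol; both barriers are in electronic energy in the gas phase.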